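In `FC(F)(F)c1cccc(C[C:4]#[CH:9])c1.C[S:2][OH:8]>>C[S@@:2]([C:4](Cc1cccc(C(F)(F)F)c1)=[CH2:9])=[O:8]`, the reacting carbons of the left-hand molecule, `[CH:9]#[C:4]Cc1cccc(C(F)(F)F)c1`, are the two ends of a triple bond: C9 carries a hydrogen, and C4 carries a methylene group that links it to a benzene ring. The partner, `C[S:2][OH:8]`, is a sulfenic acid, in which S2 holds a methyl group and O8, and O8 holds H8. The right-hand side is one molecule, `C=C(Cc1cccc(C(F)(F)F)c1)[S@](C)=O`, the vinyl sulfoxide. The step drawn here, read from left to right, is a syn addition of a sulfenic acid to an alkyne over five centres, giving the vinyl sulfoxide.

The benzene ring of the alkyne has six carbons and bears a trifluoromethyl group meta to the methylene group. Every atom in the three structures is drawn without a formal charge. Two bonds are new on the product side. C4-S2 forms between the sulfur of the acid and the alkyne carbon that bears the methylene group, and C9-H8 forms at the other alkyne carbon. One bond is gone: O8-H8 breaks, as H8 passes from O8 to C9. C9-C4, a triple bond in the alkyne, is drawn as a double bond in the product. C9 carries two hydrogens on the product side and stands as a methylene end of that double bond. C4 carries S2, the methylene group that leads to the ring, and the double bond to C9. S2 holds the methyl group, C4 and O8, and the sulfur-oxygen bond, single in the acid, is drawn double in the sulfoxide. The drawing gives S2 one defined configuration.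

The comparison is of electronic energies in the gas phase; each reaction energy is taken between the separate, relaxed molecules of the two sides; one set of geometries, optimised at B3LYP-D3(BJ)/def2-SVP, serves both levels. At B3LYP-D3(BJ)/def2-SVP this step's reaction energy is -29.1 kcal/mol; at ωB97M-V/def2-TZVP it is -32.2 kcal/mol; the shift is -3.1 kcal/mol. Within the class, over 289 counted steps, shifts run from -5.1 kcal/mol to -2.8 kcal/mol in eight cases of ten, with a median of -4.4 kcal/mol; this step is among those counted and lies inside that span. Given a further step of the class, the class's rule gives its reaction energy at ωB97M-V/def2-TZVP as the one at B3LYP-D3(BJ)/def2-SVP less 4.4 kcal/mol, give or take 1.6 kcal/mol (how far the span above reaches from its median); the margin is on the shift between the two levels alone, not on how accurate either level is. On this step: -29.1 kcal/mol less 4.4 kcal/mol gives -33.5 kcal/mol, against -32.2 kcal/mol at ωB97M-V/def2-TZVP, 1.3 kcal/mol away, inside the margin.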